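The groups on and next to the reacting atoms can be read from the reaction as drawn: `O=c1o[cH:9][c:5](Cl)[cH:2][cH:8]1.COC(=O)[C:3]#[C:1]C(F)(F)F>>COC(=O)[C:3]1=[C:1](C(F)(F)F)[C@@H:8]2C(=O)O[C@H:9]1[C:5](Cl)=[CH:2]2`. As drawn, from left to right, this step is a Diels-Alder reaction of a 2-pyrone with an alkyne. On the left stand two molecules. The pyrone is a six-membered ring of five carbons and one oxygen, and its carbonyl carbon links the ring oxygen to C8. C9 bears a hydrogen and is bonded directly to the ring oxygen, while C8 bears a hydrogen and is bonded directly to the carbonyl carbon. C5, the neighbour of C9, bears the chlorine, and C2, between C5 and C8, bears a hydrogen. The alkyne has no hydrogen on either end of its triple bond C1-C3: C3 bears a methyl ester group and C1 a trifluoromethyl group. On the right stands one bicyclic molecule. Two bonds form, C8-C1 and C9-C3, and no bond breaks. The carbon with the trifluoromethyl group is joined to the ring carbon beside the carbonyl carbon, and the carbon with the ester group to the ring carbon beside the ring oxygen. Within the former pyrone ring, C2-C5 rises to a double bond, C8-C2 drops to a single bond and C5-C9 drops to a single bond. C1-C3 is a double bond in the product. C8 and C9 are the bridgeheads, each bearing one hydrogen, and three two-atom bridges link them: C1 with C3, C2 with C5, and the carbonyl carbon with the ring oxygen. The energies are electronic, in the gas phase; a reaction energy is the difference between the separate, relaxed molecules of the two sides; only the level of the energy changes: the geometries are those of B3LYP-D3(BJ)/def2-SVP. The reaction energy of this step is -48.2 kcal/mol at B3LYP-D3(BJ)/def2-SVP, -39.4 kcal/mol at B3LYP-D3(BJ)/def2-TZVP; the shift is +8.8 kcal/mol. Over 389 counted steps of this class, shifts run from +6.3 kcal/mol to +8.0 kcal/mol in eight cases of ten, with a median of +7.0 kcal/mol; this step, one of those counted, lies over that span. As to a further step of the class, the estimate of the reaction energy at B3LYP-D3(BJ)/def2-TZVP is the value at B3LYP-D3(BJ)/def2-SVP plus 7.0 kcal/mol, allowing 1.0 kcal/mol, as far as that span reaches from the median; the margin tells how well the one level can stand in for the other in this class, not how accurate either is. On this step: -48.2 kcal/mol plus 7.0 kcal/mol gives -41.2 kcal/mol; the value computed at B3LYP-D3(BJ)/def2-TZVP is -39.4 kcal/mol, a gap of 1.8 kcal/mol, outside the margin. B3LYP-D3(BJ)/def2-TZVP puts this step's reaction energy too high: on the same geometries ωB97M-V/def2-TZVP gives -49.6 kcal/mol.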